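`C[Si](C)(C)[C:4]1=[CH:6][CH2:5][CH2:3]1>>C[Si](C)(C)[C:4]([CH:6]=[CH2:5])=[CH2:3]`

`CC(C)(C)[C:4]1=[CH:6][CH2:5][CH2:3]1>>CC(C)(C)[C:4]([CH:6]=[CH2:5])=[CH2:3]`

The two reactions shown share their class: either one, taken from left to right as drawn, is an electrocyclic ring opening of a cyclobutene.

Same in the trimethylsilyl member and the tert-butyl member: the four labelled carbons and what changes among them. Left-hand side: a four-membered carbon ring made of C3, C4, C5 and C6, with its double bond between C4 and C6 and with C3 and C5 as methylene carbons. Right-hand side: an open-chain diene with no ring, C3 and C5 being its two methylene ends. C5-C3 breaks. C5-C6 rises to a double bond. C4-C3 rises to a double bond. C6-C4 drops to a single bond. The one changed group is the substituent on C4: trimethylsilyl, attached through silicon, in one member; tert-butyl, attached through its central carbon, in the other. On both sides it sits directly on C4, an atom whose bonds change.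

The reaction energies compared come from the single level B3LYP-D3(BJ)/def2-SVP, for the gas phase; reactants and products keep the structures optimised at B3LYP-D3(BJ)/def2-SVP, where their harmonic frequencies are computed as well; reaction energies are ranked with their signs, the more negative being the lower, and not ranked at 1.0 kcal/mol or less apart; either member's reaction energy is a difference between the reactant and the product, each at its lowest located minimum: right-hand side less left-hand side; the conditions behind a free energy are an ideal gas at 1 atm for each molecule, and 298.15 K.

Taken in electronic energy, the reaction energy is -9.1 kcal/mol in the trimethylsilyl member's case and -4.6 kcal/mol in the tert-butyl member's: the trimethylsilyl member is lower in reaction energy by 4.5 kcal/mol.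

The reaction energies in free energy are -9.3 kcal/mol (the trimethylsilyl member) and -5.5 kcal/mol (the tert-butyl member), so that the trimethylsilyl member lies 3.8 kcal/mol lower.

Subtracting the trimethylsilyl member's reaction energy from the tert-butyl member's gives the energy of a formal exchange: the tert-butyl member's reaction forwards, the trimethylsilyl member's backwards.

The trimethylsilyl member's reaction energy shifts by -0.2 kcal/mol between electronic energy and free energy; the tert-butyl member's shifts by -0.9 kcal/mol; the difference was +4.5 kcal/mol and becomes +3.8 kcal/mol: a change of 0.7 kcal/mol.

The count for this class covers 177 pairs built from 120 reactions: the median shift of a reaction energy is 1.2 kcal/mol in size, the median change of a difference 0.4 kcal/mol; eight in ten differences change by 0.7 kcal/mol or less; for the 114 pairs that can be ranked in electronic energy, the ranking in free energy is the same in 108, reversed in none and too close to call in 6; this pair was itself counted.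

For one more pair from the class, estimate the difference in free energy by the one in electronic energy; eight times out of ten the two lie within 0.7 kcal/mol; the ranking is kept in 108 of 114 ranked pairs; the 0.4 kcal/mol of a difference compares with 1.2 kcal/mol for a reaction energy on its own: at least double; whether the harmonic treatment is right in itself, these counts do not say.

For this pair the rule is off by 0.7 kcal/mol, a miss within the 0.7 kcal/mol that covers eight pairs in ten; the ranking is the same both times: the trimethylsilyl member lies lower in electronic energy and in free energy.

How often such an estimate holds was counted on some computed cases of the class; for further cases it may hold less often.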